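Which bonds have to be made and broken in `CC(=O)OC[C@H]1[C@H](C)[C@H:1]2[C:3](=O)[O:9][C@@H:4]1[CH:2]=[CH:7]2>>O=[C:3]=[O:9].CC(=O)OC[C@H]1[C@H](C)[CH:1]=[CH:7][CH:2]=[CH:4]1`, and how far does the barrier of this step depend on the calculation behind it?

The step drawn here, read from left to right, is a retro-Diels-Alder loss of carbon dioxide from the bicyclic adduct of a 2-pyrone and an alkene.

The bonds to break are C1-C3 and C4-O9, two in all, and no two atoms that start apart become bonded. Both belong to the lactone bridge of the reactant: C1 carries the carbonyl carbon C3, C3 also bears the carbonyl oxygen and the ring oxygen O9, and O9 is bonded to C4. A second bridge joins C1 and C4 through C7 and C2, which share the drawn double bond, with C7 on C1 and C2 on C4. The third bridge is a pair of unlabelled saturated carbons: the one on C1 bears a methyl group, and the one on C4 bears an acetoxymethyl group. Any two bridges make up a six-membered ring of the reactant. C1 and C4 are the bridgeheads, and each bears one hydrogen.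

C3 and O9 leave with the carbonyl oxygen as carbon dioxide, in which O9-C3 rises to a double bond. The remaining six-membered carbocycle is a ring diene: C1-C7 and C2-C4 rise to double bonds, while C7-C2 drops to a single bond.

On geometries from B3LYP-D3(BJ)/def2-SVP throughout: electronic energies in the gas phase, with barriers from the reactant at its lowest located minimum.

From M06-2X/def2-TZVP to ωB97M-V/def2-TZVP this step's barrier goes from 40.6 kcal/mol to 40.0 kcal/mol: by -0.6 kcal/mol.

That move has a median of -0.5 kcal/mol in its class (244 steps computed alike) and runs from -0.7 kcal/mol to -0.2 kcal/mol in eight of ten: this step lies inside that span.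

The rule to carry over to a next step of this class computed alike: barrier at M06-2X/def2-TZVP plus the class's median gives the barrier at ωB97M-V/def2-TZVP, within 0.3 kcal/mol for eight of ten or more of the steps counted.

If nothing is added, this step's barrier at M06-2X/def2-TZVP is 0.6 kcal/mol off the one at ωB97M-V/def2-TZVP; the sum with the median, 40.1 kcal/mol, is 0.1 kcal/mol off, within the allowance.

This step is itself among the 244 steps counted.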